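How much does the barrier of this ring-forming step depend on the level of theory?

Let us start with what the drawings show. In `[S-:4][N+:7]#[C:6]c1ccccc1` the phenyl group sits on C6, C6 is triply bonded to N7, and N7 carries S4. The drawing puts a formal positive charge on N7 and a formal negative charge on S4. In `[CH2:3]=[CH:1]OC` the methoxy group sits on C1, and C3 is the methylene end of the double bond. The product `CO[C@H:1]1[CH2:3][C:6](c2ccccc2)=[N:7][S:4]1` is a five-membered ring of C1, S4, N7, C6 and C3, drawn with neither formal charge. So two new bonds have to form: C6-C3 and S4-C1. In the same step C3-C1 drops to a single bond, and C6-N7, triple in the reactant, is drawn double in the product. The methoxy group stays on C1 and the phenyl group stays on C6.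

The saddle point of this step and the minima on both sides were optimised at B3LYP-D3(BJ)/def2-SVP. Every other level you will meet here is a single point on those same geometries. Two questions are open. What does each of the other levels do to the barrier? And what do the barrier and the reaction energy come to at each level?

We need a convention before any number: unless something else is named, an energy here is an electronic energy at B3LYP-D3(BJ)/def2-SVP in the gas phase, and a barrier is counted from the separated molecules.

Take the shifts now, one name of level after another. In electronic energy in the gas phase, the change from B3LYP-D3(BJ)/def2-SVP to M06-2X/6-31G(d)//B3LYP-D3(BJ)/def2-SVP raises the barrier, counted from the separated molecules, by 4.5 kcal/mol. Staying with that name and taking another basis set, in electronic energy in the gas phase, the change from B3LYP-D3(BJ)/def2-SVP to M06-2X/def2-TZVP//B3LYP-D3(BJ)/def2-SVP raises the barrier, counted from the separated molecules, by 6.7 kcal/mol. The next level keeps the basis set of the geometry's own level, and in electronic energy in the gas phase, the change from B3LYP-D3(BJ)/def2-SVP to PBE0-D3(BJ)/def2-SVP//B3LYP-D3(BJ)/def2-SVP moves the barrier, counted from the separated molecules, by 0.3 kcal/mol, which counts as about the same. One more pair of levels shares a name. In electronic energy in the gas phase, the change from B3LYP-D3(BJ)/def2-SVP to ωB97X-D/6-311+G(d,p)//B3LYP-D3(BJ)/def2-SVP raises the barrier, counted from the separated molecules, by 5.9 kcal/mol. For the second member of that pair, in electronic energy in the gas phase, the change from B3LYP-D3(BJ)/def2-SVP to ωB97X-D/def2-TZVP//B3LYP-D3(BJ)/def2-SVP raises the barrier, counted from the separated molecules, by 6.6 kcal/mol.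

With the shifts in hand, how high is the barrier itself? Taking the levels in the same order, on the geometries optimised at B3LYP-D3(BJ)/def2-SVP, the saddle point's and those of the minima on both sides, the barrier in electronic energy above the separated molecules in the gas phase comes to 4.0 kcal/mol at B3LYP-D3(BJ)/def2-SVP, 8.4 kcal/mol at M06-2X/6-31G(d), 10.7 kcal/mol at M06-2X/def2-TZVP, 3.7 kcal/mol at PBE0-D3(BJ)/def2-SVP, 9.8 kcal/mol at ωB97X-D/6-311+G(d,p) and 10.5 kcal/mol at ωB97X-D/def2-TZVP.

Now the other end of the step: what does the reaction energy come to, level by level? The calculation starts with a reaction energy of -42.3 kcal/mol in electronic energy between the separate, relaxed molecules of the two sides at B3LYP-D3(BJ)/def2-SVP in the gas phase. Next comes a reaction energy of -47.6 kcal/mol in electronic energy between the separate, relaxed molecules of the two sides at M06-2X/6-31G(d)//B3LYP-D3(BJ)/def2-SVP in the gas phase. Its partner under the same name gives a reaction energy of -43.9 kcal/mol in electronic energy between the separate, relaxed molecules of the two sides at M06-2X/def2-TZVP//B3LYP-D3(BJ)/def2-SVP in the gas phase. Then stands a reaction energy of -51.3 kcal/mol in electronic energy between the separate, relaxed molecules of the two sides at PBE0-D3(BJ)/def2-SVP//B3LYP-D3(BJ)/def2-SVP in the gas phase. The last pair opens with a reaction energy of -46.9 kcal/mol in electronic energy between the separate, relaxed molecules of the two sides at ωB97X-D/6-311+G(d,p)//B3LYP-D3(BJ)/def2-SVP in the gas phase. It closes with a reaction energy of -46.2 kcal/mol in electronic energy between the separate, relaxed molecules of the two sides at ωB97X-D/def2-TZVP//B3LYP-D3(BJ)/def2-SVP in the gas phase.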